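How does the step `Br[c:8]1[cH:4][cH:7]o[cH:2]1.C1CC[C:6](=[S:9])CC1>>Br[C:8]1=[CH:4][C@H:7]2O[C@@H:2]1[S:9][C:6]21CCCCC1` proceed, and how high is its barrier?

C7-C6 and C2-S9 have to form, and no bond breaks outright. C6-S9 drops to a single bond, C7-C4 and C8-C2 each drop to a single bond, and C4-C8 rises to a double bond. As drawn, from left to right, this step is a hetero-Diels-Alder reaction of a diene with a thiocarbonyl compound. Partner A is `Br[c:8]1[cH:4][cH:7]o[cH:2]1`, which bears C2, C4, C7 and C8, and partner B is `[S:9]=[C:6]1CCCCC1`, which bears C6 and S9.

Bromine sits on C8, and C8 is bonded to C2. S9 ends up on that carbon, C2, whereas C6 ends up on C7, the carbon next to C4, which bears only hydrogen. The ring oxygen joins C2 and C7 on both sides of the arrow, and C6 remains a member of its saturated carbocycle. Open from the drawing are the lengths of the two new bonds at the saddle point, the direction of electron flow and the height of the barrier.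

How long are the new bonds at the saddle point? The optimised structure has C7-C6 at 2.11 Å and C2-S9 at 2.45 Å at the transition state. The product end of the path has C7-C6 at 1.58 Å at the product end of the path and C2-S9 at 1.90 Å.

By bond order is meant the Wiberg bond order in the IAO basis, by charge the IAO charge, at B3LYP-D3(BJ)/def2-SVP. How far has each new bond come? C7-C6 stands at 47% of its change in bond order at the transition state, and C2-S9 stands at 39% of its change in bond order. Within partner A, the ring shows a C4-C8 bond order of 1.50, a C7-C4 bond order of 1.29 and a C8-C2 bond order of 1.28. Where does this structure lie between the two ends of the path? On average the two forming bonds stand at 43% of their change in bond order, and the saddle point is central. How many stages does the path have? Along the path the bonds change in one stage.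

Which partner gives electrons? Partner A has given up 0.17 e of charge at the transition state, and partner B has taken up 0.17 e of charge at the transition state. Among the frontier orbitals, the gap from the HOMO of partner A to the LUMO of partner B at B3LYP-D3(BJ)/def2-SVP, 4.7 eV, is smaller than the gap from the HOMO of partner B to the LUMO of partner A at B3LYP-D3(BJ)/def2-SVP, 5.5 eV.

What does it cost to bend each partner into shape, and how high is the barrier? Energies are given in free energy (harmonic, 1 M) at ωB97M-V/def2-TZVP//B3LYP-D3(BJ)/def2-SVP in the gas phase and a barrier is counted from the separated molecules, unless something else is named. For the bending, the electronic distortion energy of partner B at B3LYP-D3(BJ)/def2-SVP in the gas phase, 11.7 kcal/mol, is smaller than that of partner A, 16.3 kcal/mol. The 16.3 kcal/mol of electronic energy to distort partner A, the 11.7 kcal/mol of electronic energy to distort partner B and the electronic interaction energy of -19.6 kcal/mol between them add up to the barrier of 8.4 kcal/mol in electronic energy above the separated molecules at B3LYP-D3(BJ)/def2-SVP in the gas phase. For the step as a whole, the calculation arrives at a barrier that comes to 25.2 kcal/mol above the separated molecules, in free energy (harmonic, 1 M) at ωB97M-V/def2-TZVP//B3LYP-D3(BJ)/def2-SVP in the gas phase. Where does the step end? It closes with a reaction energy that comes to 0.0 kcal/mol between the separate, relaxed molecules of the two sides, in free energy (harmonic, 1 M) at ωB97M-V/def2-TZVP//B3LYP-D3(BJ)/def2-SVP in the gas phase.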